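Bonds to make and break in `COc1ccccc1[C:7]([CH2:5][O:9][CH:3]=[CH2:4])=[CH2:8]>>COc1ccccc1[C:7](=[CH2:5])[CH2:8][CH2:4][CH:3]=[O:9]`: C4-C8 forms, O9-C5 breaks.

Reading the reactant `[CH2:4]=[CH:3][O:9][CH2:5][C:7](=[CH2:8])c1ccccc1OC` along its chain: C4 is the methylene end of a vinyl group and is double-bonded to C3. C3 carries O9, O9 is joined to C5, C5 is joined to C7, and C7 is double-bonded to C8, the other methylene end. C7 also bears the aromatic ring with its methoxy group. So the two ends of the chain, C4 and C8, are the atoms that meet, and the chain is cut in its middle, between O9 and C5. Bonds along the chain change as well. C3-O9 rises to a double bond, the carbonyl of the aldehyde in `[CH2:5]=[C:7]([CH2:8][CH2:4][CH:3]=[O:9])c1ccccc1OC`. C5-C7 rises to a double bond. C4-C3 drops to a single bond, and C7-C8 drops to a single bond.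

As drawn, from left to right, this step is a Claisen-type [3,3]-sigmatropic rearrangement of an allyl vinyl or allyl aryl ether, sulfide or amine.

At the saddle point the reacting atoms form a ring of six atoms, in the boat shape. That saddle point and the minima on both sides were optimised at B3LYP-D3(BJ)/def2-SVP in gas phase; PBE0-D3(BJ)/def2-TZVP and ωB97X-D/6-311+G(d,p) are single points on those structures. How high is this saddle point above the reactant? And by how much does that number differ from level to level while the structures stay put?

For these notes, what follows is electronic energy at B3LYP-D3(BJ)/def2-SVP in the gas phase, with each barrier counted from the reactant at its lowest located minimum, wherever nothing else is named.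

Shifts go down ahead of the barriers themselves. For the first single point, from B3LYP-D3(BJ)/def2-SVP to PBE0-D3(BJ)/def2-TZVP//B3LYP-D3(BJ)/def2-SVP the barrier, counted from the reactant at its lowest located minimum, rises by 1.8 kcal/mol; both barriers are in electronic energy in the gas phase. Next comes the second single point: from B3LYP-D3(BJ)/def2-SVP to ωB97X-D/6-311+G(d,p)//B3LYP-D3(BJ)/def2-SVP the barrier, counted from the reactant at its lowest located minimum, rises by 4.9 kcal/mol; both barriers are in electronic energy in the gas phase.

So how high is the saddle point at each level? Keeping the structures of the saddle point and of the minima on both sides as B3LYP-D3(BJ)/def2-SVP gave them, the barrier in electronic energy above the reactant at its lowest located minimum in the gas phase is 30.0 kcal/mol at B3LYP-D3(BJ)/def2-SVP, 31.8 kcal/mol at PBE0-D3(BJ)/def2-TZVP and 34.9 kcal/mol at ωB97X-D/6-311+G(d,p).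

Now the energy of `C=C(CCC=O)c1ccccc1OC` relative to `C=COCC(=C)c1ccccc1OC`. The optimised minima give a -17.0 kcal/mol reaction energy at B3LYP-D3(BJ)/def2-SVP in the gas phase, in electronic energy, between the reactant and the product, each at its lowest located minimum. The first single point has a -17.2 kcal/mol reaction energy at PBE0-D3(BJ)/def2-TZVP//B3LYP-D3(BJ)/def2-SVP in the gas phase, in electronic energy, between the reactant and the product, each at its lowest located minimum. The second has a -19.8 kcal/mol reaction energy at ωB97X-D/6-311+G(d,p)//B3LYP-D3(BJ)/def2-SVP in the gas phase, in electronic energy, between the reactant and the product, each at its lowest located minimum.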